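`COC[C@]1(C(=O)OC)C[C@H:6]2[CH:9]=[N:7][C@@H:8]1[N:3]=[N:1]2>>COC[C@]1(C(=O)OC)C[CH:6]=[CH:9][N:7]=[CH:8]1.[N:1]#[N:3]`

`COC(=O)[C@@]1(OC(C)=O)C[C@H:6]2[CH:9]=[N:7][C@@H:8]1[N:3]=[N:1]2>>COC(=O)[C@@]1(OC(C)=O)C[CH:6]=[CH:9][N:7]=[CH:8]1.[N:1]#[N:3]`

The two reactions drawn here belong to one class: read from left to right, each is a retro-Diels-Alder loss of dinitrogen from the bridged adduct of an azine and an alkene or allene.

The bridged core and the bond changes are common to the methoxymethyl member and the acetoxy member. In each reactant, the bridgehead carbons C6 and C8 are joined by three bridges of two atoms: the azo unit N1-N3, the imine unit of C9 and N7, and a saturated bridge made of an unlabelled ring methylene and an unlabelled quaternary carbon. C6 carries the methylene and C8 the quaternary carbon. In both reactions C6-N1 and N3-C8 break, and no new bond forms between atoms that were previously unconnected. N1-N3, drawn double in the reactant, becomes the triple bond of dinitrogen. In the remaining ring, C6-C9 rises to a double bond, C8-N7 rises to a double bond, and N7-C9 drops to a single bond.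

The quaternary carbon bears a methyl ester group in both members. The one group that is changed stands on that same carbon: a methoxymethyl group, attached through its methylene carbon, in the methoxymethyl member, and an acetoxy group, attached through oxygen, in the acetoxy member. This carbon keeps all its bonds and is bonded directly to C8, which loses its bond to N3; the ring methylene separates it from C6. Besides dinitrogen, each reaction gives a six-membered ring with one ring nitrogen, and that ring retains the quaternary carbon with both of its substituents.

The geometries come from B3LYP-D3(BJ)/def2-SVP for both kinds of energy, the harmonic frequencies from the same level; the level B3LYP-D3(BJ)/def2-SVP and the gas phase apply to every barrier here; two barriers that lie 1.0 kcal/mol or less apart count as too close to call; for either member a barrier is the height above the reactant at its lowest located minimum; to get the zero-point-corrected energy, the harmonic vibrations' zero-point energy is added to the electronic energy.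

In electronic energy the calculation gives 9.5 kcal/mol for the methoxymethyl member and 6.9 kcal/mol for the acetoxy member: the two lie 2.6 kcal/mol apart, and the acetoxy member has the lower barrier.

In the zero-point-corrected energy one finds a barrier of 7.7 kcal/mol for the methoxymethyl member and of 5.0 kcal/mol for the acetoxy member, a gap of 2.7 kcal/mol with the acetoxy member as the lower.

The barriers move by -1.8 kcal/mol for the methoxymethyl member and by -1.9 kcal/mol for the acetoxy member between electronic energy and the zero-point-corrected energy; with its sign, as the acetoxy member's barrier less the methoxymethyl member's, the gap reads -2.6 kcal/mol and then -2.7 kcal/mol: a move of 0.1 kcal/mol.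

Taking the counted pairs of the class together, 416 pairs of 385 reactions, the median size of a barrier's move is 1.9 kcal/mol, that of a gap's move 0.1 kcal/mol; 0.1 kcal/mol or less is the move of eight gaps in ten; where the gap is called in electronic energy, in 71 pairs, the order holds in the zero-point-corrected energy in 59, turns in none and is too close to call in 12; this pair is one of those counted.

Where a further pair of the class comes in, the gap in electronic energy carries over to the zero-point-corrected energy as it is, within 0.1 kcal/mol in eight cases of ten; the barriers themselves move at least twice as far: 1.9 kcal/mol in the median against 0.1 kcal/mol; none of these numbers says how accurate the harmonic treatment is.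

Here the gap moves by 0.1 kcal/mol, which is within the allowance of 0.1 kcal/mol; the acetoxy member has the lower barrier in electronic energy and in the zero-point-corrected energy alike: the order holds.

How often such an estimate holds was counted on some computed cases of the class; for further cases it may hold less often.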